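Six atoms make up the ring in which the bonds change, a ring that stands at the saddle point of this reaction: `O[C:8](O)=[CH2:7].N#C[CH2:4][CH3:5]>>N#C[CH:4]=[CH2:5].O[CH:8](O)[CH3:7]`. In this step, as in every member of its class, two carbon-hydrogen bonds form, two carbon-hydrogen bonds break, a carbon-carbon single bond becomes a double bond and a carbon-carbon double bond becomes a single bond; the members are steps that start from two molecules, all from a public data set and recomputed here. The sorting looks at the changing bonds and at which of them share an atom, at nothing beyond in the molecules; the members hold up to 10 non-hydrogen atoms.

Which molecules meet? One is an alkene with two hydroxyl groups on C8, and C7 is its methylene end. The other is propanenitrile: C4 bears the cyano group, H4 and one further hydrogen, and C5 is a methyl carbon holding H5 and two further hydrogens.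

Which atoms lie in the ring? In order, they are C8, H4, C4, C5, H5 and C7, and C7 is bonded back to C8.

Which bonds change? H4-C4 breaks at the carbon with the cyano group, and C8-H4 forms at the carbon with the two hydroxyl groups. H5-C5 breaks at the methyl carbon, and C7-H5 forms at the methylene end. C4-C5 rises to a double bond. C8-C7 drops to a single bond.

What is new in the products? One is acrylonitrile, in which C4 now bears the cyano group and one hydrogen, and C5 bears two hydrogens. The other is a geminal diol, in which C8 now bears the former H4 beside its hydroxyl groups, and C7 is a methyl carbon holding the former H5.

In this class two molecules meet at the saddle point; its barriers here are measured from the separated molecules, at B3LYP-D3(BJ)/def2-SVP, on that level's own geometries and harmonic frequencies, each gas ideal at 1 atm, 298.15 K. A free energy of activation holds more than the electronic barrier: the changes in zero-point energy and thermal enthalpy, and the entropy change times minus the temperature. In electronic energy the barrier is 49.9 kcal/mol, in free energy 58.4 kcal/mol: this step's correction comes to +8.5 kcal/mol. By itself the entropy term is +12.8 kcal/mol: two molecules that moved freely are one unit at the saddle point, and that motion is now vibration. Over 74 counted steps of the class: a median correction of +8.1 kcal/mol, +7.2 kcal/mol to +9.0 kcal/mol for four in five; this step's correction lies inside that range. For a further step of the class: its electronic barrier plus 8.1 kcal/mol, margin 0.9 kcal/mol: enough in at least four of five counted steps. Tried on this step: 49.9 kcal/mol and 8.1 kcal/mol add up to 58.0 kcal/mol; the calculation gives 58.4 kcal/mol: 0.4 kcal/mol off, inside the margin. B3LYP-D3(BJ)/def2-SVP puts this step's electronic barrier too low: on the same geometries ωB97M-V/def2-TZVP gives 59.2 kcal/mol.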